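`CC(=O)/[CH:5]=[CH:3]/[CH2:1][CH2:6]/[CH:7]=[CH:9]/C`

A: Start with the bonds. C9-C5 forms and C6-C1 breaks. Around them, C7-C6 rises to a double bond and C1-C3 rises to a double bond, while C9-C7 drops to a single bond and C3-C5 drops to a single bond.

B: Show me both sides as drawn.

A: The reactant is `CC(=O)/[CH:5]=[CH:3]/[CH2:1][CH2:6]/[CH:7]=[CH:9]/C`, an open chain with the acetyl group on C5 and a methyl group on C9. The product is `CC(=O)[C@H:5]([C@@H:9](C)[CH:7]=[CH2:6])[CH:3]=[CH2:1]`, where C5 and C9 are joined and both are stereocentres, each carrying a vinyl group.

B: And the saddle point between them?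

A: There the reacting atoms C5, C3, C1, C6, C7 and C9 form a ring of six atoms, a chair, with the acetyl carbonyl group s-cis to the reacting C3-C5 double bond. The geometry comes from B3LYP-D3(BJ)/def2-SVP in the gas phase, and so do the minima on both sides. Every other level is a single point on those structures.

B: Then the open questions are these. How high is the barrier, and what does each change of level do to it? State your convention before any energy.

A: Here it is: barriers are counted from the reactant at its lowest located minimum; unless something else is named they are given in electronic energy, in the gas phase, at B3LYP-D3(BJ)/def2-SVP.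

B: Shifts before barriers, please. Begin with the level that keeps the name of the geometry's own.

A: Set against B3LYP-D3(BJ)/def2-SVP, B3LYP-D3(BJ)/def2-TZVP//B3LYP-D3(BJ)/def2-SVP moves the barrier, counted from the reactant at its lowest located minimum, by 0.7 kcal/mol, which counts as about the same, both in electronic energy in the gas phase.

B: Next the plain variant with the Pople basis.

A: Set against B3LYP-D3(BJ)/def2-SVP, B3LYP/6-31G(d)//B3LYP-D3(BJ)/def2-SVP raises the barrier, counted from the reactant at its lowest located minimum, by 5.3 kcal/mol, both in electronic energy in the gas phase.

B: Now the two Minnesota levels, one basis set after the other.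

A: Set against B3LYP-D3(BJ)/def2-SVP, M06-2X/6-31G(d)//B3LYP-D3(BJ)/def2-SVP raises the barrier, counted from the reactant at its lowest located minimum, by 3.7 kcal/mol, both in electronic energy in the gas phase. For its partner, set against B3LYP-D3(BJ)/def2-SVP, M06-2X/6-311+G(d,p)//B3LYP-D3(BJ)/def2-SVP raises the barrier, counted from the reactant at its lowest located minimum, by 2.5 kcal/mol, both in electronic energy in the gas phase.

B: One level remains.

A: Set against B3LYP-D3(BJ)/def2-SVP, ωB97X-D/def2-SVP//B3LYP-D3(BJ)/def2-SVP raises the barrier, counted from the reactant at its lowest located minimum, by 7.3 kcal/mol, both in electronic energy in the gas phase.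

B: What are the barriers themselves, level by level?

A: For this chair saddle point, on the geometries optimised at B3LYP-D3(BJ)/def2-SVP, the saddle point's and those of the minima on both sides, the barrier in electronic energy above the reactant at its lowest located minimum in the gas phase comes to 32.9 kcal/mol at B3LYP-D3(BJ)/def2-SVP, 38.3 kcal/mol at B3LYP/6-31G(d), 32.2 kcal/mol at B3LYP-D3(BJ)/def2-TZVP, 35.4 kcal/mol at M06-2X/6-311+G(d,p), 36.6 kcal/mol at M06-2X/6-31G(d) and 40.2 kcal/mol at ωB97X-D/def2-SVP.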